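Anyone sizing up this step from the drawn structures sees two small molecules and the ring they must make, but sees no energy, no distance and no orbital. That was the forecaster's position: it had the structures, the bonds that change, the level and the medium, and not a single number from the calculation.

Partner A is `CO[C:3](C)=[C:8]=O`, which bears C3 and C8, and partner B is `COC[CH:2]=[O:7]`, which bears C2 and O7. C3 carries a methoxy group and a methyl group and is double-bonded to C8, and C8 in turn carries a doubly bonded oxygen. C2 is the aldehyde carbon and carries a methoxymethyl group, and O7 is its oxygen. In the step, C3-C2 forms and C8-O7 forms. The drawn product has a four-membered ring holding one oxygen, and the carbonyl group of the ring stands next to that oxygen.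

The forecaster reasoned that C8 should be the electrophilic site of partner A. It reasoned that O7 should be the nucleophilic site of partner B. The forecaster concluded that the C8-O7 bond should lead, and that C3-C2 should lag and form mostly past the saddle point. It guessed a length for each of these two bonds at the transition state, with C8-O7 partly formed and C3-C2 considerably longer. The forecaster judged the transition state to be central because one bond should be well on and the other still long.

The forecaster thought the substituents would work against the step. It reasoned that the methoxy and methyl groups on C3 should push electron density into partner A and blunt C8. It reasoned that the methoxymethyl group on partner B should slightly weaken O7. The forecaster expected the closing of a four-membered ring to be hard on its own, and it expected an awkward approach of the orbitals. It guessed a barrier from these points.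

Now the calculation. The optimised saddle point has a single imaginary frequency of 345i cm-1, and the path has a single stage. Then the two forming bonds, one at a time. The geometry has C3-C2 measuring 2.46 Å at the transition state. The forecast of 2.35 Å for C3-C2 came out 0.11 Å too short, which counts as a hit. Next, the optimised structure has C8-O7 measuring 1.90 Å. The forecast of 1.85 Å for C8-O7 came out 0.05 Å too short, which counts as a hit. At the other end of the path the closed ring has C3-C2 measuring 1.56 Å at the product end of the path and C8-O7 measuring 1.37 Å.

Next comes the bonding itself. In what follows, the bond orders are of Wiberg's kind, in the IAO basis, at B3LYP-D3(BJ)/def2-SVP. The two new bonds show a C3-C2 bond order of 0.21 at the transition state and a C8-O7 bond order of 0.35. The two old multiple bonds show a C3-C8 bond order of 1.35 and a C2-O7 bond order of 1.50. In the motion across the saddle point, C8-O7 makes up 78% of the stretching of the two forming bonds in the imaginary mode, and C3-C2 makes up 22% of the stretching of the two forming bonds in the imaginary mode. C3-C2 has covered 22% of the way to its product bond order at the transition state, and C8-O7 has covered 33% of the way to its product bond order. On average the two forming bonds stand at 27% of their change in bond order. The blind forecast that the transition state would be central does not hold: the transition state is early.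

On the orbital side, partner A has the HOMO of partner A at -5.4 eV at B3LYP-D3(BJ)/def2-SVP and the LUMO of partner A at -1.4 eV at B3LYP-D3(BJ)/def2-SVP. Partner B has the HOMO of partner B at -6.9 eV at B3LYP-D3(BJ)/def2-SVP and the LUMO of partner B at -1.1 eV at B3LYP-D3(BJ)/def2-SVP. The gap from the HOMO of partner B to the LUMO of partner A at B3LYP-D3(BJ)/def2-SVP, 5.5 eV, is larger than the gap from the HOMO of partner A to the LUMO of partner B at B3LYP-D3(BJ)/def2-SVP, 4.4 eV.

Now for the energies. Energies are given in electronic energy at ωB97M-V/def2-TZVP//B3LYP-D3(BJ)/def2-SVP in the gas phase, unless something else is named, and a barrier is counted from the complex of the two partners. The next question is what it costs to bend the two partners into their shapes at the saddle point. The electronic distortion energy of partner B at B3LYP-D3(BJ)/def2-SVP in the gas phase, 4.4 kcal/mol, is smaller than that of partner A, 17.2 kcal/mol. The 17.2 kcal/mol of electronic energy to distort partner A, the 4.4 kcal/mol of electronic energy to distort partner B and the electronic interaction energy of -11.9 kcal/mol between them add up to the barrier of 9.7 kcal/mol in electronic energy above the separated molecules at B3LYP-D3(BJ)/def2-SVP in the gas phase.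

Over the whole step the calculation arrives at a reaction energy in electronic energy between the minima at the two ends of the path at ωB97M-V/def2-TZVP//B3LYP-D3(BJ)/def2-SVP in the gas phase that comes to -38.9 kcal/mol. For the climb out of the complex it has a 19.6 kcal/mol barrier in electronic energy above the complex of the two partners at ωB97M-V/def2-TZVP//B3LYP-D3(BJ)/def2-SVP in the gas phase. The blind forecast of 32.0 kcal/mol for the barrier in electronic energy above the complex of the two partners at ωB97M-V/def2-TZVP//B3LYP-D3(BJ)/def2-SVP in the gas phase came out 12.4 kcal/mol too high.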